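`C=C[C:3]#[N+:2][O-:5].C[C:4](C)=[N:7]C1CC1`

Start with what sits on the reacting atoms. C3 carries a vinyl group and is triple-bonded to N2, and N2 in turn carries O5, with a plus charge on N2 and a minus charge on O5. In the other molecule, C4 carries two methyl groups and is double-bonded to N7, and N7 carries a cyclopropyl ring. The step as drawn is `C=C[C:3]#[N+:2][O-:5].C[C:4](C)=[N:7]C1CC1>>C=C[C:3]1=[N:2][O:5][C:4](C)(C)[N:7]1C1CC1`. As drawn, from left to right, this step is a 1,3-dipolar cycloaddition of a nitrile oxide to an imine. Two bonds form, C3-N7 and O5-C4, and they close a ring of five atoms. N7-C4 drops to a single bond. C3-N2 stands as a double bond in the product.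

For a chemist planning this reaction, which barrier is the barrier? How high is the climb, and how far does that figure move when the kind of energy or the method is changed?

The setting, unless another is named: electronic energy, ωB97M-V/def2-TZVP//B3LYP-D3(BJ)/def2-SVP, the gas phase, with a barrier measured from the separated molecules. On that footing, the saddle point comes out with a barrier of 9.0 kcal/mol above the separated molecules, in electronic energy at ωB97M-V/def2-TZVP//B3LYP-D3(BJ)/def2-SVP in the gas phase.

Now walk through the kinds of energy. The next entry is a barrier of 9.8 kcal/mol above the separated molecules, in electronic energy with zero-point energy at ωB97M-V/def2-TZVP//B3LYP-D3(BJ)/def2-SVP in the gas phase. Going from electronic energy to electronic energy with zero-point energy at B3LYP-D3(BJ)/def2-SVP in the gas phase moves the barrier, counted from the separated molecules, by 0.8 kcal/mol: the two values count as about the same.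

The enthalpy of activation is the difference in enthalpy between the transition state and the starting molecules. For this saddle point the calculation has a barrier of 9.3 kcal/mol above the separated molecules, in enthalpy at ωB97M-V/def2-TZVP//B3LYP-D3(BJ)/def2-SVP in the gas phase. Going from electronic energy to enthalpy at B3LYP-D3(BJ)/def2-SVP in the gas phase moves the barrier, counted from the separated molecules, by 0.3 kcal/mol: the two values count as about the same.

Free energy comes next, with a barrier of 22.7 kcal/mol above the separated molecules, in free energy (harmonic, 1 atm) at ωB97M-V/def2-TZVP//B3LYP-D3(BJ)/def2-SVP in the gas phase. Going from electronic energy to free energy (harmonic, 1 atm) at B3LYP-D3(BJ)/def2-SVP in the gas phase raises the barrier, counted from the separated molecules, by 13.7 kcal/mol. With the low modes handled differently, the figure is a barrier of 23.1 kcal/mol above the separated molecules, in free energy (low modes after Grimme, 1 atm) at ωB97M-V/def2-TZVP//B3LYP-D3(BJ)/def2-SVP in the gas phase. A change of standard state gives a barrier of 20.8 kcal/mol above the separated molecules, in free energy (harmonic, 1 M) at ωB97M-V/def2-TZVP//B3LYP-D3(BJ)/def2-SVP in the gas phase. With both changes in place, the saddle point stands at a barrier of 21.2 kcal/mol above the separated molecules, in free energy (low modes after Grimme, 1 M) at ωB97M-V/def2-TZVP//B3LYP-D3(BJ)/def2-SVP in the gas phase.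

Now keep the structures and swap the method. With the saddle point and the minima on both sides kept as optimised at B3LYP-D3(BJ)/def2-SVP, the barrier in electronic energy above the separated molecules in the gas phase comes to 5.2 kcal/mol at B3LYP-D3(BJ)/def2-SVP, 13.7 kcal/mol at B3LYP/6-31G(d), 6.1 kcal/mol at PBE0-D3(BJ)/def2-SVP, 11.3 kcal/mol at ωB97X-D/def2-TZVP and 9.0 kcal/mol at ωB97M-V/def2-TZVP. Taken one at a time, with B3LYP-D3(BJ)/def2-SVP as the reference, B3LYP/6-31G(d)//B3LYP-D3(BJ)/def2-SVP gives a barrier, counted from the separated molecules, that is 8.5 kcal/mol higher, in electronic energy in the gas phase. For the next method, with B3LYP-D3(BJ)/def2-SVP as the reference, ωB97X-D/def2-TZVP//B3LYP-D3(BJ)/def2-SVP gives a barrier, counted from the separated molecules, that is 6.1 kcal/mol higher, in electronic energy in the gas phase. The remaining comparison is this one: with B3LYP-D3(BJ)/def2-SVP as the reference, PBE0-D3(BJ)/def2-SVP//B3LYP-D3(BJ)/def2-SVP moves the barrier, counted from the separated molecules, by no more than 0.9 kcal/mol, in electronic energy in the gas phase: the two values count as about the same.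

Where does the step lead? The path ends with a reaction energy of -37.3 kcal/mol between the minima at the two ends of the path, in electronic energy at ωB97M-V/def2-TZVP//B3LYP-D3(BJ)/def2-SVP in the gas phase. The same path has a reaction energy of -28.6 kcal/mol between the minima at the two ends of the path, in electronic energy at B3LYP-D3(BJ)/def2-SVP in the gas phase.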